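`CC/[CH:6]=[N+:5](/C)[CH2-:3].C[C:4]#[C:9]CO`

When only the group on C6 changes, how high is the barrier of this ring closure, and which other quantity changes along with it from member to member?

Start with the ethyl case as drawn: `CC/[CH:6]=[N+:5](/C)[CH2-:3].C[C:4]#[C:9]CO>>CC[C@@H:6]1[N:5](C)[CH2:3][C:4](C)=[C:9]1CO`. Left of the arrow stand two molecules, and one of them, the alkyne `C[C:4]#[C:9]CO`, is the same in all four members. Two bonds form in every member, C6-C9 and C3-C4. The product ring as drawn holds five atoms: N5, C3, C4, C9 and C6. On the left, N5 carries a formal plus charge and C3 a formal minus charge. On the right both charges are gone, and N5 is a neutral nitrogen with three single bonds, one of them to its own methyl group. C9-C4 is drawn as a triple bond in the alkyne and as a double bond in the product, and that double bond stays inside the ring. In the ethyl, methyl and vinyl members, C6-N5 drops to a single bond. C4 keeps its methyl group and C9 keeps its hydroxymethyl group, and both groups end up outside the ring. C3 enters the ring as a plain methylene. C6 starts with one hydrogen and the varied group, and in the product it is a stereocentre.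

The other reactant is where the members differ, and it differs at one place. In drawn order: ethyl `[CH2-:3]/[N+:5](C)=[CH:6]\CC`, methyl `[CH2-:3]/[N+:5](C)=[CH:6]\C`, acetyl `[CH2-:3]/[N+:5](C)=[CH:6]\[C:2](C)=O` and vinyl `C=C/[CH:6]=[N+:5](\[CH2-:3])C`. The varied group is bonded directly to C6, one of the two carbons that take a new bond. C6 and C3 are both bonded to N5, and C3 carries no varied group in any member.

Sorted by what is drawn, the four fall into two pairs. Ethyl and methyl hold single bonds alone. Acetyl and vinyl each place a double bond one atom off C6. In the acetyl member C2 is the carbonyl carbon bonded to C6, with its oxygen and a methyl group on it. In the vinyl member a carbon-carbon double bond starts at the atom bonded to C6. For shape: in the ethyl, methyl and vinyl members the reacting atoms form a ring of five atoms at the transition state. The acetyl transition state carries the label s-cis, meaning that the non-reacting carbonyl group on C6 has its oxygen on the same side of its bond to C6 as the double bond C6-N5.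

Open questions for later me. How high is each barrier? Do the two drawn pairs stay pairs in the energies? What does the reaction energy do from member to member? How do the two new bonds stand at the saddle point, and where does the charge sit there?

Energies now. Unless something else is named, an energy here is an electronic energy at ωB97M-V/def2-TZVP on geometries from B3LYP-D3(BJ)/def2-SVP in the gas phase and a barrier is counted from the separated molecules. Across the four groups on C6, in rising order of the barrier in electronic energy above the separated molecules at ωB97M-V/def2-TZVP//B3LYP-D3(BJ)/def2-SVP in the gas phase: the vinyl member, 1.4 kcal/mol, and the methyl member, 1.9 kcal/mol, and the ethyl member, 2.2 kcal/mol, about the same; the acetyl member, 6.9 kcal/mol. The calculation spans a range of 5.5 kcal/mol between the lowest and the highest value of the barrier in electronic energy above the separated molecules at ωB97M-V/def2-TZVP//B3LYP-D3(BJ)/def2-SVP in the gas phase in the series.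

Next quantity: the reaction energy, counted from the two separate reactants to the ring. For the same four groups, in rising order of the reaction energy in electronic energy between the separate, relaxed molecules of the two sides at ωB97M-V/def2-TZVP//B3LYP-D3(BJ)/def2-SVP in the gas phase: the methyl member, -85.1 kcal/mol, and the ethyl member, -84.5 kcal/mol, about the same; the vinyl member, -82.4 kcal/mol; the acetyl member, -74.0 kcal/mol.

Now the saddle point itself, and here a convention comes in: bond orders are Wiberg bond orders in the IAO basis and charges are IAO charges, at B3LYP-D3(BJ)/def2-SVP. Where on the path does that point lie? In the calculation, the transition state is early in all four members.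

What do the forming bonds look like there? Take C3-C4, the new bond with no varied group on either carbon: in rising order of the length of C3-C4 at the transition state: the acetyl member, 2.24 Å; the vinyl member, 2.33 Å; the methyl member, 2.45 Å, and the ethyl member, 2.48 Å, about the same.

Now both new bonds, one pair of members at a time, with the saturated groups in view. C6-C9 at the transition state of the ethyl member, 2.51 Å, and C3-C4, 2.48 Å, are about the same, and C3-C4 and C6-C9 are about equally far along at the transition state of the ethyl member. C3-C4 at the transition state of the methyl member, 2.45 Å, is shorter than C6-C9, 2.49 Å, and at the transition state of the methyl member, C3-C4 and C6-C9 are about equally far along.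

Then the two groups with a double bond one atom off C6. C3-C4 at the transition state of the acetyl member, 2.24 Å, is shorter than C6-C9, 2.54 Å, and C3-C4 at the transition state of the vinyl member, 2.33 Å, is shorter than C6-C9, 2.60 Å.

Last quantity: the charge on the four carbons of the new bonds, at the saddle point. Start with the carbon drawn with the formal minus charge on the left. For C3, the optimised structures give this sequence: in rising order of the charge on C3 at the transition state: the ethyl member, -0.32 e, and the methyl member, -0.31 e, about the same; the vinyl member, -0.27 e; the acetyl member, -0.20 e. Next the carbon that bears the varied group, C6: in rising order of the charge on C6 at the transition state: the acetyl member, -0.20 e; the ethyl member, -0.14 e, and the methyl member, -0.13 e, and the vinyl member, -0.13 e, about the same.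

And the two alkyne carbons, which carry the same groups in every member? The ethyl case has -0.13 e on C9 at the transition state of the ethyl member and -0.08 e on C4. Set beside it the acetyl case, with -0.10 e on C9 at the transition state of the acetyl member and -0.07 e on C4.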